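Note to self, read the drawing before anything else. Here is the starting sulfone, `C[C@:4]1(c2cc(F)cc(F)c2)[CH:7]=[CH:8][CH2:2][S:5]1(=O)=O`. The ring has five atoms, one of them sulfur. C4 carries a methyl group and a phenyl ring with two fluorines, and its other two ring bonds go to S5 and C7. C2, the other neighbour of S5, is a methylene carbon with two hydrogens. C7 and C8 carry one hydrogen each and share the double bond of the ring. S5 carries two oxygens.

From that drawing the bond changes can be read directly. C4-S5 and C2-S5 break, and sulfur dioxide leaves. C4-C7 rises to a double bond, C8-C2 rises to a double bond, and C7-C8 drops to a single bond. Written out for one path, that is `C[C@:4]1(c2cc(F)cc(F)c2)[CH:7]=[CH:8][CH2:2][S:5]1(=O)=O>>C/[C:4](c1cc(F)cc(F)c1)=[CH:7]/[CH:8]=[CH2:2].O=[S:5]=O`.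

Both paths change the very same bonds, and the fork lies in the geometry of the C4-C7 double bond. One path gives the Z-alkene `C=C/C=C(/C)c1cc(F)cc(F)c1`, the other gives the E-alkene `C=C/C=C(\C)c1cc(F)cc(F)c1`, and each releases `O=S=O`.

The forecaster pictured the two paths as differing only in which group swings inward as the ring opens. The forecaster reasoned that the E-alkene path would put the aryl ring outside and the methyl group inside, and that the Z-alkene path would reverse those roles. It thought that an inner group would have to pass close to the hydrogens on C2 and to the departing sulfur dioxide. An outer group should stay largely free. The forecaster judged that a flat aryl ring would suffer more on the inside than a methyl group. It reasoned that the outer position would also let the ring conjugate with the forming double bond. The forecaster expected that the E-alkene path would have the lower barrier.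

Unless something else is named, an energy here is an electronic energy at ωB97M-V/def2-TZVP on geometries from B3LYP-D3(BJ)/def2-SVP in the gas phase, and a barrier is counted from the reactant at its lowest located minimum. The blind forecast that the E-alkene path would have the lower barrier does not hold: the barrier in electronic energy above the reactant at its lowest located minimum at ωB97M-V/def2-TZVP//B3LYP-D3(BJ)/def2-SVP in the gas phase on the Z-alkene path, 32.4 kcal/mol, and that on the E-alkene path, 32.4 kcal/mol, are about the same.

Now the two carbon-sulfur bonds at the saddle points, path by path. One saddle point has 2.48 Å for C4-S5 and 2.25 Å for C2-S5 at the Z-alkene transition state. The other has 2.44 Å for C4-S5 and 2.28 Å for C2-S5 at the E-alkene transition state. Setting the same bond on the two paths beside each other, C4-S5 at the E-alkene transition state, 2.44 Å, is shorter than that bond at the Z-alkene transition state, 2.48 Å.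

Back to the barriers, this time as one gap. The barrier in electronic energy above the reactant at its lowest located minimum at ωB97M-V/def2-TZVP//B3LYP-D3(BJ)/def2-SVP in the gas phase of the E-alkene path and that of the Z-alkene path lie 0.0 kcal/mol apart, which counts as about the same. The Z-alkene path and the E-alkene path lie too close to name a winner.

Next, where the saddle points sit on the way from ring to products, and how the charge lies on the three atoms around the breaking bonds. Charges are IAO charges and bond orders are Wiberg bond orders in the IAO basis, at B3LYP-D3(BJ)/def2-SVP. The transition state is central in both paths. For those three atoms, the two paths are about the same in the charge on C4, the charge on C2 and the charge on S5, all at the transition state.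

Two checks remain for my notes. Now the products. The reaction energy in electronic energy between the separate, relaxed molecules of the two sides at ωB97M-V/def2-TZVP//B3LYP-D3(BJ)/def2-SVP in the gas phase on the Z-alkene path, 13.7 kcal/mol, and that on the E-alkene path, 13.6 kcal/mol, are about the same. And the barriers once more, from the method behind the geometries. The barrier in electronic energy above the reactant at its lowest located minimum at B3LYP-D3(BJ)/def2-SVP in the gas phase on the Z-alkene path, 18.4 kcal/mol, and that on the E-alkene path, 18.0 kcal/mol, are about the same.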